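On the scheme `[CH:5]#[N+:3][NH-:6].C[Si](C)(C)O[CH:4]=[CH2:7]>>C[Si](C)(C)O[C@H:4]1[CH:5]=[N:3][NH:6][CH2:7]1` the groups at the reacting atoms are easy to list. C5 of the nitrile imine `[CH:5]#[N+:3][NH-:6]` carries one hydrogen beside its bond to N3, and N6 at the other end of that chain also carries one hydrogen. The alkene `[CH2:7]=[CH:4]O[Si](C)(C)C` has a trimethylsilyloxy group and one hydrogen on C4, and C7 is a plain methylene end with two hydrogens. The step drawn here, read from left to right, is a 1,3-dipolar cycloaddition of a nitrile imine to an alkene.

Start with the nitrile imine. Its three heavy atoms run in a chain, C5, N3, N6, with a formal plus charge on N3 and a formal minus charge on N6. Neither end of the chain bears a carbon group, so the hydrogens are all there is to note on C5 and N6. On the alkene, the oxygen on C4 is bonded to a silicon atom that holds three methyl groups. That oxygen is the one heteroatom attached to either alkene carbon, and C7 has none.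

Now pair up the ends. C5 bonds to C4, the carbon that bears the oxygen, and N6 bonds to C7, the methylene end. Two bonds form in this way, C5-C4 and N6-C7, and the drawing shows no bond breaking outright. C5-N3 drops to a double bond, and C4-C7 drops to a single bond.

The product `C[Si](C)(C)O[C@H:4]1[CH:5]=[N:3][NH:6][CH2:7]1` carries no formal charges. Its ring has five atoms, in the order C4, C5, N3, N6, C7. C5 keeps its hydrogen and now stands doubly bonded to N3. N6 keeps its hydrogen and is singly bonded to both of its ring neighbours. C7 is a ring methylene between N6 and C4. C4 keeps the trimethylsilyloxy group and its hydrogen, is drawn as a stereocentre, and has C5 and C7 as ring neighbours. At the saddle point the reacting atoms form a ring of five atoms.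

A bond's progress is the share made of its change in Wiberg bond order from end to end of the path; the energies, electronic, in the gas phase, at B3LYP-D3(BJ)/def2-SVP, count from the complex of the two partners. The step has a barrier of 12.8 kcal/mol and a reaction energy of -54.2 kcal/mol. The saddle point has C5-C4 at 2.25 Å (bond order 0.29) and N6-C7 at 2.37 Å (bond order 0.26). There the two forming bonds have come 28% of their way on the mean; in its class, 273 steps computed alike, the median is 23% and eight of ten lie between 19% and 26%: this step lies over the upper end of that span. Halved at the median of their reaction energies, -56.0 kcal/mol, these steps show a median of 22% at the saddle points of the more downhill half and of 25% in the other half: in this class the bonds have come less far at the saddle points of the more downhill steps; this step is of the less downhill half. Taken class by class, 87 classes computed alike: the classes' saddle points lie at a median of 27% in the third with the most downhill median reaction energies (-107.9 kcal/mol to -31.5 kcal/mol), 39% in the middle third, 51% in the third at the uphill end (-9.5 kcal/mol to +39.7 kcal/mol); this step's class, at -56.0 kcal/mol, belongs to the first third; for related steps textbooks know this direction, the more downhill the earlier the saddle point, as the Hammond postulate.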